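`C[C:6](C)=[S+:2][O-:4].c1coc([C:8]#[CH:3])n1>>C[C:6]1(C)[S:2][O:4][CH:3]=[C:8]1c1ncco1`

`N#CC[C:6](CC#N)=[S+:2][O-:4].c1coc([C:8]#[CH:3])n1>>N#CC[C:6]1(CC#N)[S:2][O:4][CH:3]=[C:8]1c1ncco1`

Each of the two reactions drawn here, read from left to right, is a 1,3-dipolar cycloaddition of a sulfine (a thiocarbonyl oxide) to an alkyne.

The single change between the two structures sits on C6 of the sulfine: the methyl member has two methyl groups there, and the cyanomethyl member has two cyanomethyl groups, each a methylene carrying a cyano group. Everything else in the two drawings is identical. The sulfine is a three-atom unit, with C6 double-bonded to S2 and S2 bonded to O4, a formal plus charge on S2 and a formal minus charge on O4. Its partner is a terminal alkyne: C3 carries the hydrogen, and C8 carries an oxazole, a five-membered ring holding one oxygen and one nitrogen, attached through the ring carbon between those two atoms.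

Two bonds form in each reaction, C6-C8 and O4-C3, and no bond breaks outright as drawn. C6-S2 drops to a single bond, and C8-C3 goes from a triple bond to a double bond. The changed groups sit directly on C6, an atom that takes on a new bond. The cyano groups are one atom removed, with a methylene lying between each of them and C6.

Each product is a five-membered ring of C6, S2, O4, C3 and C8 with no formal charges and a double bond between C3 and C8. The oxazole stays on C8, the hydrogen stays on C3, and C6 keeps its two groups.

No lower barrier is named where the two lie within 1.0 kcal/mol; the energies in both media rest on the geometries optimised in the gas phase; the barriers are given in electronic energy, all of them at B3LYP-D3(BJ)/def2-SVP; for either member a barrier is the height above the separated molecules.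

In the gas phase the calculation gives 8.8 kcal/mol for the methyl member and 5.9 kcal/mol for the cyanomethyl member; the gap is 2.9 kcal/mol, and the lower barrier is the cyanomethyl member's.

In a conductor-like polarizable continuum model of acetonitrile one finds a barrier of 14.3 kcal/mol for the methyl member and of 12.3 kcal/mol for the cyanomethyl member, a gap of 2.0 kcal/mol with the cyanomethyl member as the lower.

Between the gas phase and the conductor-like model of acetonitrile the two barriers move by +5.5 kcal/mol (the methyl member) and +6.4 kcal/mol (the cyanomethyl member); the cyanomethyl member's barrier less the methyl member's makes a gap of -2.9 kcal/mol before the change and of -2.0 kcal/mol after, a move of 0.9 kcal/mol.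

For the 562 pairs counted in this class, which 457 reactions make up, a gap moves by 0.4 kcal/mol in the median where a barrier moves by 3.0 kcal/mol (sizes alone), and by 1.0 kcal/mol or less in eight pairs of ten; where the gap is called in the gas phase, in 276 pairs, the order holds in the conductor-like model of acetonitrile in 221, turns in 1 and is too close to call in 54; this pair is one of those counted.

If a further pair of this class is in question, the gap in the gas phase stands for the gap in the conductor-like model of acetonitrile, give or take 1.0 kcal/mol in eight cases of ten; the barriers themselves move at least twice as far: 3.0 kcal/mol in the median against 0.4 kcal/mol; what is counted is what the change of medium does to a pair's gap, not the error of the continuum model.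

For this pair the gap's move is 0.9 kcal/mol: within the 1.0 kcal/mol that covers eight cases of ten; and the order stands: the lower barrier is the cyanomethyl member's in the gas phase and in the conductor-like model of acetonitrile.

How often such an estimate holds was counted on some computed cases of the class; for further cases it may hold less often.

Oxidised sulfur needs a larger basis than def2-SVP. On the same geometries the more reliable ωB97M-V/def2-TZVP gives gas-phase barriers of 19.7 kcal/mol for the methyl member and 17.3 kcal/mol for the cyanomethyl member.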